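`C[C:2](C)=[S+:4][O-:8].C[C:7]#[C:1]c1cccc(C#N)c1`

As drawn, two methyl groups sit on C2, which is double-bonded to S4, and S4 bears O8; on the other reactant, one methyl group sits on C7, and C1 carries an aryl ring with a meta cyano group: `C[C:2](C)=[S+:4][O-:8].C[C:7]#[C:1]c1cccc(C#N)c1>>C[C:2]1(C)[S:4][O:8][C:7](C)=[C:1]1c1cccc(C#N)c1`. As drawn, from left to right, this step is a 1,3-dipolar cycloaddition of a sulfine (a thiocarbonyl oxide) to an alkyne. Partner A is `C[C:2](C)=[S+:4][O-:8]`, which bears C2, S4 and O8, and partner B is `C[C:7]#[C:1]c1cccc(C#N)c1`, which bears C1 and C7.

Two bonds form, C2-C1 and O8-C7. C2-S4 drops to a single bond, and the triple bond between C1 and C7 appears as a double bond in the product. The product ring has five members: C2, S4, O8, C7 and C1.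

The forecaster reasoned that the two methyl groups on C2 would hold its approach to C1 at long range. The forecaster judged that the small O8 would close onto C7 more readily with the negative charge of the dipole on it. One would then expect O8-C7 to be the more developed bond at the transition state, with C2-C1 lagging. The forecaster argued that an alkyne should react less readily than an alkene and that the methyl groups on C2 should add cost. Against this the forecaster reasoned that the polarized sulfine should react readily and that the cyano-bearing aryl ring should lower the acceptor level of the alkyne. From these points the forecaster inferred a barrier above the complex and a length for each forming bond.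

Now the saddle point itself. The optimised structure has 2.40 Å for C2-C1 and 1.97 Å for O8-C7 at the transition state. The forecast of 2.35 Å for C2-C1 was 0.05 Å too short, which counts as a hit. On the oxygen side, the forecast of 2.05 Å for O8-C7 was 0.08 Å too long, which counts as a hit. Once the ring has closed, the two bonds stand at C2-C1 at 1.53 Å at the product end of the path and O8-C7 at 1.36 Å.

The bond orders are of Wiberg's kind, in the IAO basis and the charges are IAO charges, at B3LYP-D3(BJ)/def2-SVP. In those terms the saddle point carries a bond order of 0.27 for C2-C1 at the transition state and a bond order of 0.38 for O8-C7. How far does that take each bond? C2-C1 has covered 28% of the way to its product bond order, and O8-C7 has covered 35% of the way to its product bond order. The same structure has a synchronicity of 0.87 at the transition state. The blind forecast that O8-C7 would be further along than C2-C1 at the transition state stays open: the calculation does not settle it. Within the partners, the saddle point has a bond order of 1.32 for C2-S4 at the transition state, a bond order of 2.32 for C1-C7 and a bond order of 1.10 for S4-O8. Where on the path does this lie? The two forming bonds have made 32% of their change in bond order on average, and this is an early transition state. The path runs in one stage.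

Which pair of frontier orbitals lies closer in energy? The gap from the HOMO of partner A to the LUMO of partner B at B3LYP-D3(BJ)/def2-SVP, 4.6 eV, is smaller than the gap from the HOMO of partner B to the LUMO of partner A at B3LYP-D3(BJ)/def2-SVP, 5.0 eV.

How high is the barrier? Energies are given in electronic energy at ωB97M-V/def2-TZVP//B3LYP-D3(BJ)/def2-SVP in the gas phase, unless something else is named, and a barrier is counted from the complex of the two partners. The calculation finds a barrier in electronic energy above the complex of the two partners at ωB97M-V/def2-TZVP//B3LYP-D3(BJ)/def2-SVP in the gas phase that comes to 30.6 kcal/mol. The blind forecast of 20.0 kcal/mol for the barrier in electronic energy above the complex of the two partners at ωB97M-V/def2-TZVP//B3LYP-D3(BJ)/def2-SVP in the gas phase was 10.6 kcal/mol too low. What does it cost to bend each partner into shape? The electronic distortion energy of partner A at B3LYP-D3(BJ)/def2-SVP in the gas phase, 14.5 kcal/mol, and that of partner B, 13.7 kcal/mol, are about the same. Set against these costs is an electronic interaction energy of -16.0 kcal/mol between the two distorted partners at the transition state at B3LYP-D3(BJ)/def2-SVP in the gas phase. The 14.5 kcal/mol of electronic energy to distort partner A, the 13.7 kcal/mol of electronic energy to distort partner B and the electronic interaction energy of -16.0 kcal/mol between them add up to the barrier of 12.2 kcal/mol in electronic energy above the separated molecules at B3LYP-D3(BJ)/def2-SVP in the gas phase. The step ends at a -38.9 kcal/mol reaction energy in electronic energy between the minima at the two ends of the path at ωB97M-V/def2-TZVP//B3LYP-D3(BJ)/def2-SVP in the gas phase.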